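The problem as it is set: for the rearrangement `C[CH:1](CN)[C:3]#[N:5]>>C[CH:1](CN)[N+:5]#[C-:3]`, how high is the barrier, and how long are the two changing bonds, C1-N5 and C1-C3, at the transition state? The convention for the answer is this: unless something else is named, an energy here is an electronic energy at B3LYP-D3/TZVP in the gas phase, and a barrier is counted from the reactant as the data set optimised it on its own. The energies are the RGD1 data set's own, at B3LYP-D3/TZVP; the set assigned the saddle point to this reaction with a trained classifier and reports no path followed from it at a DFT level; bond orders and charges are ours, at B3LYP-D3(BJ)/def2-SVP on the data set's geometries.

The solution begins with the drawn structures. In the reactant `C[CH:1]([C:3]#[N:5])CN`, C1 is a carbon that carries a methyl group, an aminomethyl group, one hydrogen and the cyano group, to which it is attached through C3. In the product `[C-:3]#[N+:5][CH:1](C)CN`, the same carbon carries the same three other substituents, but the two-atom unit is attached through N5, which is drawn with a formal positive charge, while C3 is terminal and drawn with a formal negative charge. The triple bond between C3 and N5 is drawn on both sides. Two bonds therefore change: C1-C3 breaks, and C1-N5 forms. The three reacting atoms are mutually adjacent, so the transition state has the shape of a ring of three atoms, and the solver must decide how far C1 stands from each of the two ring partners.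

On that question the forecaster pictured a bridged arrangement with C1 placed roughly evenly over the two-atom unit. It reasoned that both partial bonds should be stretched beyond ordinary single bonds. The forecaster expected the contact to nitrogen to be the somewhat shorter of the two, since it thought of nitrogen as the smaller partner. For the geometry of the saddle point the calculation gives 1.92 Å for C1-N5 and 1.93 Å for C1-C3 at the transition state. On the forming bond: the forecast of 1.85 Å for C1-N5 is 0.07 Å shorter than the calculated value and counts as a hit. On the breaking bond: the forecast of 1.90 Å for C1-C3 is 0.03 Å shorter than the calculated value and counts as a hit.

How much bonding remains in such a ring is a separate question, and it needs a definition: the charges are IAO charges and the bond orders are of Wiberg's kind, in the IAO basis, at B3LYP-D3(BJ)/def2-SVP on the data set's geometries. The calculation gives C1-N5 with a bond order of 0.43 at the transition state and C1-C3 with a bond order of 0.44. On the position of the saddle point between the two sides: the two forming and breaking bonds have made 51% of their change in bond order on average, and the saddle point is central.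

The forecaster pictured the three-atom ring as an alkyl fragment with partial positive charge bridging a unit close to an anion. The calculation assigns 0.05 e on C1 at the transition state, -0.12 e on C3 and -0.23 e on N5.

There remains the height of the barrier. The forecaster reasoned that the product should lie above the reactant, so that the barrier would have to include this energy difference. It thought that only a small intrinsic part would come on top. The forecaster argued that the doubly substituted migrating carbon should stabilise the developing positive charge and thereby reduce the barrier somewhat, and it judged that the aminomethyl group should matter little. For the difference between the two sides the calculation gives a reaction energy of 20.2 kcal/mol in electronic energy at B3LYP-D3/TZVP in the gas phase (between the molecules of the two sides, each as the data set optimised it on its own). For the forward step it gives a barrier of 61.4 kcal/mol in electronic energy at B3LYP-D3/TZVP in the gas phase (above the reactant as the data set optimised it on its own). On the height of the barrier: the blind forecast of 38.0 kcal/mol for the barrier in electronic energy at B3LYP-D3/TZVP in the gas phase (above the reactant as the data set optimised it on its own) lies 23.4 kcal/mol under the calculated value. For the back reaction the calculation gives a 41.2 kcal/mol reverse barrier in electronic energy at B3LYP-D3/TZVP in the gas phase (above the product as the data set optimised it on its own).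

In short: a barrier of 61.4 kcal/mol in electronic energy at B3LYP-D3/TZVP in the gas phase (above the reactant as the data set optimised it on its own); C1-N5 at 1.92 Å and C1-C3 at 1.93 Å at the transition state.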